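`CC(=O)/[CH:2]=[N+:9](/C)[O-:3].CC(=O)N[CH:8]=[CH2:7]`

Notes to self on the nitrone series. The dipole stays the same throughout: `CC(=O)/[CH:2]=[N+:9](/C)[O-:3]` has an acetyl group on C2, a methyl group on the positively charged N9, and a formally negative O3 on N9. The alkene partner has two reacting carbons. C7 is a bare methylene end, and C8 carries the one group that varies. The acetamido member, as drawn, is `CC(=O)/[CH:2]=[N+:9](/C)[O-:3].CC(=O)N[CH:8]=[CH2:7]>>CC(=O)N[C@@H:8]1[O:3][N:9](C)[C@@H:2](C(C)=O)[CH2:7]1`. Two bonds form, C2-C7 and O3-C8, and the product has a five-membered ring made of C2, C7, C8, O3 and N9. As drawn, C2-N9 drops to a single bond, and C7-C8 drops to a single bond. The acetyl group on C2 stays out of the ring in all five members.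

What differs sits on C8. Acetamido, `[CH2:7]=[CH:8]NC(C)=O`, puts a nitrogen directly on C8, and that nitrogen also bears a carbonyl carbon. Methoxymethyl, `[CH2:7]=[CH:8]COC`, puts a methylene carbon on C8, with an ether oxygen one atom out. Allyl, `C=CC[CH:8]=[CH2:7]`, also has a methylene carbon on C8, with a vinyl group one atom out. Cyclopropyl, `[CH2:7]=[CH:8]C1CC1`, attaches a carbon of a three-membered ring to C8. Propyl, `[CH2:7]=[CH:8]CCC`, has a methylene carbon on C8 again, continuing as a plain saturated chain. So there are three groupings by the atom on C8: nitrogen for one member, a ring carbon for one, and a methylene carbon for three.

The forecaster reasoned that the acetyl group on C2 would make the dipole the acceptor and the alkene the donor. The forecaster expected that positive character would build at C8 at the transition state. It reasoned that a group stabilizing that character should bring the barrier down, and it reasoned that inductive withdrawal would push the barrier up. The forecaster judged that the acetamido member would have the lowest barrier by a clear margin, with the nitrogen lone pair feeding into the alkene. Cyclopropyl should come next, with its bent bonds conjugating with a cationic center. Propyl should sit in the middle as a plain alkyl donor. Allyl should be a little worse than propyl, with a vinyl group that would withdraw slightly. Methoxymethyl should have the highest barrier, with an oxygen that would withdraw density from the alkene.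

On to the energies. As a convention for these notes, unless something else is named, barriers are counted from the separated molecules and given in electronic energy, in the gas phase, at ωB97M-V/def2-TZVP//B3LYP-D3(BJ)/def2-SVP. The members are compared by their endo transition states, and the exo ones are left out.

The blind forecast that the barriers would rise in the order the acetamido member, the cyclopropyl member, the propyl member, the allyl member and the methoxymethyl member stays open: the calculation does not settle it: in rising order of the barrier in electronic energy above the separated molecules at ωB97M-V/def2-TZVP//B3LYP-D3(BJ)/def2-SVP in the gas phase: the methoxymethyl member, 12.8 kcal/mol, and the propyl member, 13.2 kcal/mol, and the cyclopropyl member, 13.5 kcal/mol, and the acetamido member, 13.6 kcal/mol, and the allyl member, 13.7 kcal/mol, about the same.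

The five members span a range of 0.9 kcal/mol between the lowest and the highest value of the barrier in electronic energy above the separated molecules at ωB97M-V/def2-TZVP//B3LYP-D3(BJ)/def2-SVP in the gas phase in the series. Worth keeping too is a barrier for the acetamido member of 7.9 kcal/mol in electronic energy above the separated molecules at B3LYP-D3(BJ)/def2-SVP in the gas phase. Beside it goes a barrier for the cyclopropyl member of 9.4 kcal/mol in electronic energy above the separated molecules at B3LYP-D3(BJ)/def2-SVP in the gas phase. A third entry for the same comparison is a barrier for the methoxymethyl member of 8.5 kcal/mol in electronic energy above the separated molecules at B3LYP-D3(BJ)/def2-SVP in the gas phase. Across all five, that energy covers a range of 1.5 kcal/mol between the lowest and the highest value of the barrier in electronic energy above the separated molecules at B3LYP-D3(BJ)/def2-SVP in the gas phase in the series.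

What else changes from member to member? Start with the reaction energy. In rising order of the reaction energy in electronic energy between the separate, relaxed molecules of the two sides at ωB97M-V/def2-TZVP//B3LYP-D3(BJ)/def2-SVP in the gas phase: the methoxymethyl member, -36.3 kcal/mol, and the allyl member, -35.4 kcal/mol, and the propyl member, -35.3 kcal/mol, about the same; the cyclopropyl member, -34.1 kcal/mol; the acetamido member, -32.7 kcal/mol.

Next quantity: the distance between the two atoms of the new bond on O3 at the saddle point. In rising order of the length of O3-C8 at the transition state: the methoxymethyl member, 2.08 Å, and the propyl member, 2.08 Å, and the allyl member, 2.09 Å, and the cyclopropyl member, 2.11 Å, about the same; the acetamido member, 2.16 Å.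

Bond orders and charges come next, and their definition goes first: the bond orders are of Wiberg's kind, in the IAO basis and the charges are IAO charges, at B3LYP-D3(BJ)/def2-SVP. How far have the two new bonds come in each member? C2-C7 stands at 46% of its change in bond order at the transition state of the acetamido member, and O3-C8 stands at 35% of its change in bond order. The transition state of the acetamido member is central.

Turning to the methoxymethyl partner, C2-C7 stands at 40% of its change in bond order at the transition state of the methoxymethyl member, and O3-C8 stands at 38% of its change in bond order. C2-C7 and O3-C8 are about equally far along at the transition state of the methoxymethyl member, and the transition state of the methoxymethyl member is early.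

For the allyl partner, C2-C7 stands at 39% of its change in bond order at the transition state of the allyl member, and O3-C8 stands at 38% of its change in bond order. C2-C7 and O3-C8 are about equally far along at the transition state of the allyl member, and the transition state of the allyl member is early.

With the three-membered ring on C8, C2-C7 stands at 42% of its change in bond order at the transition state of the cyclopropyl member, and O3-C8 stands at 38% of its change in bond order. At the transition state of the cyclopropyl member, C2-C7 and O3-C8 are about equally far along, and the transition state of the cyclopropyl member is central.

The plain chain comes next: C2-C7 stands at 39% of its change in bond order at the transition state of the propyl member, and O3-C8 stands at 39% of its change in bond order. C2-C7 and O3-C8 are about equally far along at the transition state of the propyl member, and the transition state of the propyl member is early.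

Then the charge on C8, member by member. The calculation has 0.00 e on C8 at the transition state of the acetamido member, -0.08 e on C8 at the transition state of the methoxymethyl member and -0.05 e on C8 at the transition state of the allyl member. Beside those stand -0.06 e on C8 at the transition state of the cyclopropyl member and -0.05 e on C8 at the transition state of the propyl member.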